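Student: How does `[H]/N=C(N)\C(C)=C(\C)O` fold into `C[C@]1(O)[C@@]2(C)N[C@@]12N`, and how high is the climb?

Tutor: Begin with the drawn chain, `[H]/[N:8]=[C:9](N)\[C:4](C)=[C:7](\C)O`. N8 is an imine nitrogen that carries one hydrogen and is double bonded to C9. C9 also bears an amino group and is joined to C4. C4 holds a methyl group and is double bonded to C7, and C7 carries a methyl group and a hydroxyl group. In the product, C7-C9 forms and C4-N8 forms. C7-C4 drops to a single bond, and C9-N8 drops to a single bond. Each end of the chain thus reaches across to the carbon two positions away, so two three-membered rings arise that share one edge.

From the structures alone, a forecaster reasoned as follows. The forecaster mistook the hydroxyl-bearing C7 for the nucleophilic end, though the nucleophilic carbon of this enol is C4, and pictured the doubly nitrogen-flanked C9 as the electrophilic carbon. On that premise it reasoned that C7 would reach for C9 first, with electron density pushed onto N8, and that N8 would only then swing in toward C4. C7-C9 was therefore expected to be the tighter contact at the transition state, and C4-N8 was expected to remain long. For the barrier, the forecaster argued that a thermally disfavoured self-addition leading to a high-lying product should be very costly.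

Now the saddle point itself, where the reacting atoms make a ring of four. The optimised structure has 1.69 Å for C7-C9 and 2.16 Å for C4-N8 at the transition state. On the carbon-carbon contact: the forecast of 1.95 Å for C7-C9 is 0.26 Å longer than the calculated value. The forecast of 2.20 Å for C4-N8 is 0.04 Å longer than the calculated value and counts as a hit.

How far has each bond come? A word on definitions: the charges are IAO charges and the bond orders are of Wiberg's kind, in the IAO basis. By that count C7-C9 has covered 73% of the way to its product bond order at the transition state, while C4-N8 has covered 53% of the way to its product bond order. As to which of the two is further on, the blind forecast that C7-C9 would be further along than C4-N8 at the transition state holds: C7-C9 is further along than C4-N8 at the transition state. The motion across the saddle point belongs to a single imaginary frequency of 677i cm-1, and C7-C9 makes up 73% of the stretching of the two forming bonds in the imaginary mode. About its place between the two ends, the transition state is late.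

Then the energies, with their convention: barriers are counted from the minimum at the reactant end of the path; unless something else is named they are given in electronic energy, in the gas phase, at B3LYP-D3(BJ)/def2-SVP. The calculation finds a 99.9 kcal/mol barrier in electronic energy above the minimum at the reactant end of the path at B3LYP-D3(BJ)/def2-SVP in the gas phase. Where the step ends is told by a reaction energy in electronic energy between the minima at the two ends of the path at B3LYP-D3(BJ)/def2-SVP in the gas phase that comes to 58.1 kcal/mol. Regarding the height of the climb, the blind forecast of 58.0 kcal/mol for the barrier in electronic energy above the minimum at the reactant end of the path at B3LYP-D3(BJ)/def2-SVP in the gas phase lies 41.9 kcal/mol under the calculated value.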